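Let us begin with what is on the board, `[CH2:5]=[C:3](/[C:8](Cl)=[CH:9]\[CH3:4])[Si](C)(C)C`. C3 carries the trimethylsilyl group and is double-bonded to the terminal methylene carbon C5. Its neighbour C8 carries the chlorine and is double-bonded to C9. C9 in turn carries the methyl carbon C4, and on C4 sits the hydrogen H4 that we are going to follow. The carbon chain therefore runs C4, C9, C8, C3, C5, with H4 at one end of it. Now the other side of the arrow, `[CH2:4]=[CH:9]/[C:8](Cl)=[C:3](\[CH3:5])[Si](C)(C)C`. There C3 carries the silyl group and C5 as a methyl carbon, C3 is double-bonded to C8, C8 keeps the chlorine, and C9 and C4 make up a vinyl end. Reading across, H4-C5 forms and H4-C4 breaks. C4-C9 rises to a double bond, and so does C8-C3. C9-C8 drops to a single bond, as does C3-C5.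

What can we say from the drawing alone? The forecaster reasoned that the geometry about the C8-C9 double bond should let C4 and C5 approach one another. It argued that the hydrogen would pass across a cyclic arrangement in a single transition state, and that the path would run in one stage. The forecaster thought that the two bonds to the hydrogen should change together. The forecaster judged that the trade of alkene substitution should be roughly a wash in energy, so the transition state should sit near the middle of the path. The forecaster inferred a figure for the barrier from this class of shift. It reasoned that the silyl group and the chlorine should not move that figure much.

Now we walk the path from the reactant end to the product end. Unless something else is named, an energy here is an electronic energy at B3LYP-D3(BJ)/def2-SVP in the gas phase, and a barrier is counted from the minimum at the reactant end of the path. By bond order is meant the Wiberg bond order in the IAO basis, by charge the IAO charge. Let us keep our eyes on the two carbons on either side of the migrating hydrogen.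

At 4% of the stretch of the path in which the bonds change the electronic energy at B3LYP-D3(BJ)/def2-SVP in the gas phase is 14.3 kcal/mol above the minimum at the reactant end of the path, with H4-C5 at 2.01 Å (bond order 0.05), H4-C4 at 1.11 Å (0.90).

Where on the path does the transition state lie? The transition state lies at 49% of the stretch of the path in which the bonds change. On its position, the blind forecast that the transition state would be central holds: judged by how far the bond changes have come, the transition state is central.

How high is that saddle point? The calculation finds a 33.7 kcal/mol barrier in electronic energy above the minimum at the reactant end of the path at B3LYP-D3(BJ)/def2-SVP in the gas phase. Right beside it we write a 38.3 kcal/mol barrier in electronic energy above the minimum at the reactant end of the path at ωB97M-V/def2-TZVP//B3LYP-D3(BJ)/def2-SVP in the gas phase. The blind forecast of 33.0 kcal/mol for the barrier in electronic energy above the minimum at the reactant end of the path at B3LYP-D3(BJ)/def2-SVP in the gas phase lies 0.7 kcal/mol under the calculated value and counts as a hit.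

Do the two bonds at the hydrogen change together or one after the other? We look at the midpoint of each change. H4-C4 reaches half of its change at 48% of the stretch of the path in which the bonds change, and H4-C5 reaches half of its change at 50% of that stretch. At the transition state, H4-C4 and H4-C5 are about equally far along. Regarding the sequence, the blind forecast that the two bonds would change together along the path is left without a verdict here.

We walk on to the product side of the saddle and read the same two carbons once more.

At 99% of the stretch of the path in which the bonds change the electronic energy at B3LYP-D3(BJ)/def2-SVP in the gas phase is 15.0 kcal/mol above the minimum at the reactant end of the path, with H4-C5 at 1.11 Å (bond order 0.90), H4-C4 at 2.05 Å (0.05).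

As for the profile of the bond changes over the whole path, the blind forecast that the path would run in one stage holds: along the path the bonds change in one stage.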